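`CC[C:6]1=[CH:7][C@H:5]2O[C@@H:8]1[CH:2]=[CH:9]2`

The drawn reactant is a bridged ring system in which one oxygen links the two bridgehead carbons, C5 and C8. An ethyl group stands on C6, an alkene carbon bonded to C8. Its partner in that double bond, C7, carries one hydrogen and is bonded to C5. The second double bond, C2-C9, carries no substituent: C2 is bonded to C8 and C9 to C5. Each bridgehead bears one hydrogen and the oxygen, so the ethyl group is the only substituent in the molecule. It stands one bond from C8 and two bonds from C5.

The step as drawn is `CC[C:6]1=[CH:7][C@H:5]2O[C@@H:8]1[CH:2]=[CH:9]2>>CC[c:6]1[cH:7][cH:5]o[cH:8]1.[CH:9]#[CH:2]`. As drawn, from left to right, this step is a retro-Diels-Alder loss of an alkyne from a 7-oxanorbornadiene to a furan.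

Reading across the arrow, two bonds break, C5-C9 and C8-C2, and none forms. The carbons C2 and C9 leave as the alkyne `[CH:9]#[CH:2]`, in which C2-C9 is a triple bond. In the furan `CC[c:6]1[cH:7][cH:5]o[cH:8]1`, C5-C7 rises to a double bond, C6-C8 rises to a double bond, and C7-C6 drops to a single bond. The two carbon-oxygen bonds of the bridge stay in place, and the oxygen and the ethyl group both end up in the furan.

The saddle point of this step and the minima on both sides were optimised at B3LYP-D3(BJ)/def2-SVP, and every other level named here is a single point on those geometries. How high is the barrier at that level? What does each of the other levels do to it? And how large is the energy between the two sides at each level? As the convention for what comes, unless something else is named, an energy here is an electronic energy at B3LYP-D3(BJ)/def2-SVP in the gas phase, and a barrier is counted from the reactant at its lowest located minimum.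

Three of the other levels share one basis set, and the fourth has a basis set of its own; they come in that order. For the opening case, in electronic energy in the gas phase, the change from B3LYP-D3(BJ)/def2-SVP to B3LYP/6-31G(d)//B3LYP-D3(BJ)/def2-SVP raises the barrier, counted from the reactant at its lowest located minimum, by 2.3 kcal/mol (this shift includes the effect of dropping the dispersion correction). With the next of the three, in electronic energy in the gas phase, the change from B3LYP-D3(BJ)/def2-SVP to B3LYP-D3(BJ)/6-31G(d)//B3LYP-D3(BJ)/def2-SVP raises the barrier, counted from the reactant at its lowest located minimum, by 1.7 kcal/mol. For the third, in electronic energy in the gas phase, the change from B3LYP-D3(BJ)/def2-SVP to M06-2X/6-31G(d)//B3LYP-D3(BJ)/def2-SVP raises the barrier, counted from the reactant at its lowest located minimum, by 4.1 kcal/mol. The level with its own basis set remains: in electronic energy in the gas phase, the change from B3LYP-D3(BJ)/def2-SVP to ωB97X-D/def2-TZVP//B3LYP-D3(BJ)/def2-SVP raises the barrier, counted from the reactant at its lowest located minimum, by 5.6 kcal/mol.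

Now the barriers themselves, with the geometry's own level at the head of the list. The barrier in electronic energy above the reactant at its lowest located minimum in the gas phase, always with the saddle point and the minima on both sides as optimised at B3LYP-D3(BJ)/def2-SVP, comes to 37.4 kcal/mol at B3LYP-D3(BJ)/def2-SVP, 39.7 kcal/mol at B3LYP/6-31G(d), 39.1 kcal/mol at B3LYP-D3(BJ)/6-31G(d), 41.5 kcal/mol at M06-2X/6-31G(d) and 43.0 kcal/mol at ωB97X-D/def2-TZVP.

The last question concerns the two sides of the arrow, with the furan and the alkyne taken apart from each other. The reference value is a reaction energy of 14.8 kcal/mol in electronic energy between the separate, relaxed molecules of the two sides at B3LYP-D3(BJ)/def2-SVP in the gas phase. Next in line stands a reaction energy of 12.4 kcal/mol in electronic energy between the separate, relaxed molecules of the two sides at B3LYP/6-31G(d)//B3LYP-D3(BJ)/def2-SVP in the gas phase. Then comes a reaction energy of 17.8 kcal/mol in electronic energy between the separate, relaxed molecules of the two sides at B3LYP-D3(BJ)/6-31G(d)//B3LYP-D3(BJ)/def2-SVP in the gas phase. The fourth entry is a reaction energy of 18.5 kcal/mol in electronic energy between the separate, relaxed molecules of the two sides at M06-2X/6-31G(d)//B3LYP-D3(BJ)/def2-SVP in the gas phase. The list closes with a reaction energy of 15.2 kcal/mol in electronic energy between the separate, relaxed molecules of the two sides at ωB97X-D/def2-TZVP//B3LYP-D3(BJ)/def2-SVP in the gas phase.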